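At the reactant end of the path, before any bond has started to change, the two molecules stand as drawn: `Cl[C:3]1=[CH:13][CH:8]=[CH:10][CH2:5][CH2:11]1.CN1C(=O)[CH:4]=[CH:12]C1=O>>Cl[c:3]1[cH:13][cH:8][cH:10][cH:5][cH:11]1.CN1C(=O)[CH2:4][CH2:12]C1=O`. As drawn, from left to right, this step is a transfer of two hydrogens from a dihydroarene to an alkene, drawn as one step.

The dihydroarene `Cl[C:3]1=[CH:13][CH:8]=[CH:10][CH2:5][CH2:11]1` has a six-membered carbon ring, which runs C3, C13, C8, C10, C5, C11 and back to C3. Chlorine stands on C3. C3-C13 and C8-C10 are the double bonds as drawn, joined by the single bond C13-C8, and this diene spans the four carbons from C3 to C10. C13, C8 and C10 each carry one hydrogen. C5 and C11 are the two saturated ring carbons, bonded to each other, and each is a methylene group: H5 is one of the two hydrogens on C5, and H11 is one of the two on C11. These two carbons differ in their neighbours. C11 is bonded to C3, the carbon that bears chlorine, and C5 is bonded to C10, which bears hydrogen.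

The alkene `CN1C(=O)[CH:4]=[CH:12]C1=O` is a five-membered cyclic imide with a methyl group on nitrogen. Its double bond C4-C12 lies between the two carbonyl groups of the ring, and each of C4 and C12 carries one hydrogen and is bonded to one carbonyl carbon.

Two bonds form, H5-C4 and H11-C12, and two break, H5-C5 and C11-H11. H5 thus passes from C5 to C4, and H11 passes from C11 to C12. C4-C12 drops to a single bond, and C4 and C12 end as the methylene groups of the saturated imide `CN1C(=O)CCC1=O`. In the six-membered ring, C5-C11, C5-C10, C11-C3 and C13-C8 gain double-bond character, and C3-C13 and C8-C10 end as bonds of the benzene ring of chlorobenzene, `Cl[c:3]1[cH:13][cH:8][cH:10][cH:5][cH:11]1`. C5 and C11 end as ring carbons with one hydrogen each. Chlorine stays on C3 at both ends of the path, and the methyl group stays on nitrogen.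

A bond's progress is the share made of its change in Wiberg bond order from end to end of the path; the energies, electronic, in the gas phase, at B3LYP-D3(BJ)/def2-SVP, count from the complex of the two partners. This step's barrier is 25.2 kcal/mol and its reaction energy -42.0 kcal/mol. The saddle point has H5-C4 at 1.43 Å (bond order 0.39), H11-C12 at 1.53 Å (bond order 0.32), H5-C5 at 1.32 Å (bond order 0.51) and C11-H11 at 1.27 Å (bond order 0.59). On the mean the four forming and breaking bonds have come 40% of their way at the saddle point; the 33 steps of its class computed alike show a median of 40%, eight of ten between 39% and 41%: this step lies at that median. Up to a reaction energy of -39.0 kcal/mol, their median, these steps make up the more downhill half, with saddle points at a median of 40%; the other half at 41%: within a point of each other: in this class the two halves do not part; this step is of the more downhill half. Its class beside two others computed alike, in the order of their median reaction energies; each gives that median and the median of how far the bonds have come at the saddle points: this step's class, 33 steps: -39.0 kcal/mol, 40%; a Diels-Alder reaction of a 2-pyrone with an alkene, 34 steps: -13.6 kcal/mol, 40%; a Cope rearrangement, 509 steps: -2.0 kcal/mol, 49%. Eight of ten or more of the steps of this step's class keep within one point of its median; allow for as much on a next step of the class. This step's barrier is better taken from ωB97M-V/def2-TZVP, which on the same geometries gives 34.3 kcal/mol. At ωB97M-V/def2-TZVP the median reaction energy for the Diels-Alder reaction of a 2-pyrone with an alkene would be about -21 kcal/mol in place of -13.6 kcal/mol.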